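How high is the barrier of this step, and which of its numbers do I quote?

Start with the drawing: `CC(C)(C)OC(=O)[CH:3]=[N+:4]=[N-:8].FC(F)C[C:2]#[CH:6]>>CC(C)(C)OC(=O)[C@H:3]1[N:4]=[N:8][C:2](CC(F)F)=[CH:6]1`. C3 carries a hydrogen and the ester group with its tert-butyl end, and the chain runs on from C3 through N4 to the terminal N8. On the other partner, C6 carries a hydrogen, and C2 carries a methylene group that leads to the difluoromethyl end. As drawn, from left to right, this step is a 1,3-dipolar cycloaddition of a diazo compound to an alkyne. Two bonds form, C3-C6 and N8-C2, and a ring of five atoms closes. C3-N4 drops to a single bond, and C6-C2 drops to a double bond.

What can be reasoned from the structures alone? The forecaster reasoned that the ester group would lower the highest occupied orbital of the dipole and make it a slower partner toward an unactivated alkyne. The forecaster judged that the difluoroethyl group would neither activate the alkyne strongly nor hinder the approach much. The forecaster expected a strong release of energy from trading a pi bond and the dipole for two sigma bonds. Lost conjugation between the ester and the diazo unit should temper that release, and the new ring should temper it as well.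

Now we need a convention: unless the sentence names something else, read every energy as electronic energy at ωB97M-V/def2-TZVP on geometries from B3LYP-D3(BJ)/def2-SVP in the gas phase and every barrier as measured from the separated molecules. The calculation gives this step a barrier that comes to 17.3 kcal/mol in electronic energy above the separated molecules at ωB97M-V/def2-TZVP//B3LYP-D3(BJ)/def2-SVP in the gas phase. The blind forecast of 19.0 kcal/mol for the barrier in electronic energy above the separated molecules at ωB97M-V/def2-TZVP//B3LYP-D3(BJ)/def2-SVP in the gas phase came out 1.7 kcal/mol too high, which counts as a hit.

That is the bare electronic energy, the plainest kind. Zero-point energy is the vibrational energy that a molecule keeps even at absolute zero. With that term included, the step has a barrier that comes to 18.5 kcal/mol in electronic energy with zero-point energy above the separated molecules at ωB97M-V/def2-TZVP//B3LYP-D3(BJ)/def2-SVP in the gas phase. Next comes enthalpy, with a barrier that comes to 18.0 kcal/mol in enthalpy above the separated molecules at ωB97M-V/def2-TZVP//B3LYP-D3(BJ)/def2-SVP in the gas phase. Free energy then gives a barrier that comes to 31.9 kcal/mol in free energy (harmonic, 1 atm) above the separated molecules at ωB97M-V/def2-TZVP//B3LYP-D3(BJ)/def2-SVP in the gas phase. A different treatment of the low modes gives a barrier that comes to 32.7 kcal/mol in free energy (low modes after Grimme, 1 atm) above the separated molecules at ωB97M-V/def2-TZVP//B3LYP-D3(BJ)/def2-SVP in the gas phase. The standard state is the remaining choice, and it brings a barrier that comes to 30.0 kcal/mol in free energy (harmonic, 1 M) above the separated molecules at ωB97M-V/def2-TZVP//B3LYP-D3(BJ)/def2-SVP in the gas phase and a barrier that comes to 30.9 kcal/mol in free energy (low modes after Grimme, 1 M) above the separated molecules at ωB97M-V/def2-TZVP//B3LYP-D3(BJ)/def2-SVP in the gas phase.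

So far every count has begun at the separated molecules. The two partners can also start from the complex they form, and from there the step has a barrier that comes to 23.2 kcal/mol in electronic energy above the complex of the two partners at ωB97M-V/def2-TZVP//B3LYP-D3(BJ)/def2-SVP in the gas phase. The same starting point gives a barrier that comes to 25.6 kcal/mol in free energy (harmonic, 1 atm) above the complex of the two partners at ωB97M-V/def2-TZVP//B3LYP-D3(BJ)/def2-SVP in the gas phase. Counted from the complex of the two partners the barrier in electronic energy at B3LYP-D3(BJ)/def2-SVP in the gas phase is 9.6 kcal/mol higher than counted from the separated molecules. Keep basis-set superposition in mind: with a double-zeta basis, partners that sit close use each other's basis functions, so the complex and the saddle point both come out a few kcal/mol too low relative to the separated molecules.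

Where does the step lead? The path ends with a reaction energy that comes to -44.0 kcal/mol in electronic energy between the minima at the two ends of the path at ωB97M-V/def2-TZVP//B3LYP-D3(BJ)/def2-SVP in the gas phase. The two sides also show a reaction energy that comes to -49.9 kcal/mol in electronic energy between the separate, relaxed molecules of the two sides at ωB97M-V/def2-TZVP//B3LYP-D3(BJ)/def2-SVP in the gas phase. The blind forecast of -38.0 kcal/mol for the reaction energy in electronic energy between the separate, relaxed molecules of the two sides at ωB97M-V/def2-TZVP//B3LYP-D3(BJ)/def2-SVP in the gas phase came out 11.9 kcal/mol too high.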